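Let's start with what is drawn on the board: `C=CC(=O)[C@@H]1C[C@@H:7]2[CH:5]=[N:8][C@H:1]1[N:3]=[N:9]2>>C=CC(=O)[C@@H]1C[CH:7]=[CH:5][N:8]=[CH:1]1.[N:9]#[N:3]`. Look at the groups around the reacting atoms. C1 carries N3 and N8, and its third ring neighbour is the carbon that bears the acryloyl group. C7 carries N9 and C5, and its third ring neighbour is a methylene. That methylene is joined to the acryloyl-bearing carbon. So you have two bridgehead carbons, C1 and C7, linked by three bridges: N3 and N9 with a double bond between them, C5 and N8 with a double bond between them, and the two-carbon bridge with the methylene.

The step drawn here, read from left to right, is a retro-Diels-Alder loss of dinitrogen from the bicyclic adduct of an azine and an alkene.

What has to change? C7-N9 and N3-C1 break, and this sets the pair of nitrogens free. N9-N3 rises to a triple bond. C7-C5 rises to a double bond, C1-N8 rises to a double bond, and N8-C5 drops to a single bond. Notice what is missing from that list: the acryloyl group and the methylene have no bond in it.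

What would you forecast from these drawings alone? The forecaster reasoned that the path would run in one stage, with no intermediate between the reactant and the separated products. The forecaster argued that the two breaking bonds would behave differently. C1 has two nitrogen neighbours, N3 and N8. The forecaster reasoned that N8 would feed electron density into C1 as N3-C1 stretched. The forecaster thought that C7 would get its help later, since the pi bond at C5 would first have to reorganise. The forecaster concluded that N3-C1 would change before C7-N9. The forecaster expected a central transition state too, with one bond stretched well and the other only starting to lengthen. The forecaster guessed a definite height for the barrier as well, and it reasoned that the ring left behind would limit the driving force.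

Now let's walk along the path, and settle the conventions on the way: what follows is electronic energy at B3LYP-D3(BJ)/def2-SVP in the gas phase wherever nothing else is named, with each barrier counted from the minimum at the reactant end of the path. For the bonds, bond orders are Wiberg bond orders in the IAO basis and charges are IAO charges.

Start with the two carbon-nitrogen bonds that break, and read their lengths and bond orders against the energy. At 26% of the stretch of the path in which the bonds change the electronic energy at B3LYP-D3(BJ)/def2-SVP in the gas phase is 7.7 kcal/mol above the minimum at the reactant end of the path, with C7-N9 at 1.84 Å (bond order 0.58), N3-C1 at 1.79 Å (0.60).

Where does the transition state lie? The transition state comes at 27% of the stretch of the path in which the bonds change. How high is it? The climb comes to a barrier of 7.7 kcal/mol in electronic energy above the minimum at the reactant end of the path at B3LYP-D3(BJ)/def2-SVP in the gas phase, next to a barrier of 11.4 kcal/mol in electronic energy above the minimum at the reactant end of the path at ωB97M-V/def2-TZVP//B3LYP-D3(BJ)/def2-SVP in the gas phase. The blind forecast of 27.0 kcal/mol for the barrier in electronic energy above the minimum at the reactant end of the path at B3LYP-D3(BJ)/def2-SVP in the gas phase lies 19.3 kcal/mol over the calculated value. The blind forecast that the transition state would be central does not hold: judged by how far the bond changes have come, the transition state is early.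

How many stages does the path have? The forecast that the path would run in one stage holds: the path has a single stage.

What about the two breaking bonds at the saddle point? At the transition state, C7-N9 and N3-C1 are about equally far along. The two bonds are more evenly stretched than in the blind forecast, which had one stretched well and the other only starting to lengthen. And where along the stretch does each one reach the midpoint of its change? C7-N9 is half changed at 33% of the stretch of the path in which the bonds change, and N3-C1 is half changed at 35% of that stretch. As to the sequence, the blind forecast that N3-C1 would change before C7-N9 along the path stays open: the calculation does not settle it.

Now go on to the far side of the saddle point and look at the same two bonds once more. At 99% of the stretch of the path in which the bonds change the electronic energy at B3LYP-D3(BJ)/def2-SVP in the gas phase is 20.8 kcal/mol below the minimum at the reactant end of the path, with C7-N9 at 2.56 Å (bond order 0.05), N3-C1 at 2.46 Å (0.05). At 99% of that stretch the path is not yet at its end: the energy there lies 10.9 kcal/mol above the minimum at the product end of the path. The calculation gives a -31.7 kcal/mol reaction energy in electronic energy between the minima at the two ends of the path at B3LYP-D3(BJ)/def2-SVP in the gas phase.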